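The phosphine and the chlorides sit on the metal on both sides of this step. The ketone and the phenol rings stay as they are too. Here is the step: `[Ru:4]<-1([Cl])(<-[CH:2]([C@H](CC(=O)c2ccc(O)cc2)c2cc(ccc2)O)=[CH2:1]1)(<-[P](C1CCCCC1)(C1CCCCC1)C1CCCCC1)(=[CH:3]C)[Cl]>>[Ru:4]1([Cl])([C@H:2]([CH2:1][C@H:3]1C)[C@H](CC(c1ccc(O)cc1)=O)c1cc(O)ccc1)([Cl])<-[P](C1CCCCC1)(C1CCCCC1)C1CCCCC1`. In the starting complex Ru4 bears tricyclohexylphosphine and two chloride ligands. Ru4 also holds an ethylidene through C3 and a terminal alkene through C1 and C2. C2 bears the branched group with the ketone and the phenol rings. What happens here is a cycloaddition of a bound alkene to a ruthenium-carbon double bond. In the drawing C3-C1 forms; the side-on hold of the alkene gives way to a bond from C2 to Ru4. I note that Ru4, C2, C1 and C3 make up the ring at the end. A neural network potential named OrbMol v2 gave energies and coordinates; OrbMol v2 approximates ωB97M-V/def2-TZVPD, and a small network trained at that level on like steps corrected energies and geometries alike. All three points were treated with paired spins, as a singlet.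

The forecaster was given the structures, the type of step, the method and a remark on the start, but no number. The forecaster read C3 as electrophilic and the held alkene as already polarised, and it judged the join of C3 to the unsubstituted end C1 the easiest pairing. It noted that this pairing put the methyl group and the large branched substituent on the carbons attached to the metal. It reasoned that the motion was nearly a symmetry-allowed rotation of the alkene into the carbene plane, so little bonding was lost overall. It judged that the phosphine, a weaker donor than a strongly donating carbene ligand, stabilised the growing ring less, and that its cyclohexyl rings pressed on that ring. It counted a further cost in the bending of the chlorides and in the strain at the benzylic carbon beside C2, perhaps offset in part by dispersion contact between the aryl groups and the cyclohexyl rings. It treated the phenol and ketone groups as spectators. It expected a moderate barrier, above the lowest values for unhindered ethylene, and an early to central saddle point with the new bond still long.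

Now the calculation. How far along is the new bond? C3-C1 is 2.07 Å at the saddle point and 1.61 Å at the end. The guess for C3-C1 at the transition state, 2.15 Å, proved 0.08 Å too long. What about the alkene carbons? At the start C2-C1 is 1.36 Å, at the saddle point 1.41 Å, at the end 1.55 Å. Next I check the metal. Ru4-C2 goes from 2.15 Å at the saddle to 1.99 Å at the end. Ru4-C3 passes from 1.82 Å through 1.84 Å in the transition structure to 1.93 Å. The angle C3-Ru4-C2 moves from 105° through 95° at the saddle to 87°. Ru4-C1 is 2.26 Å at the saddle and 2.20 Å at the end. At the end C1 touches Ru4, although the drawing gives no bond. And the energy? Numbers mean gas-phase electronic energy, measured from the starting form. I get a barrier that comes to 1.1 kcal/mol. The barrier belongs to one initial conformer. For the barrier the guess stood at 9.5 kcal/mol, 8.4 kcal/mol too high. The second minimum sits 1.0 kcal/mol below the first. Then I read a return barrier of 2.1 kcal/mol. In one direction, forward or back, the barrier is near the error of the method. The electronic energies hold no zero-point energy.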